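The reactant `CC(C)(C)[CH2:8][CH2:6][O:5][CH:2]=[O:3]` is a formate ester of a primary alcohol. The alkoxy oxygen O5 is bonded to the methylene carbon C6, and C6 is bonded to C8, a second methylene carbon that bears the tert-butyl group and the hydrogen H8. On the other side of O5 stands the formyl carbon C2, which carries one hydrogen and the carbonyl oxygen O3. The products are the alkene `[CH2:6]=[CH:8]C(C)(C)C` and formic acid, `[O:5]=[CH:2][OH:3]`. Reading one side against the other gives the bond changes. H8-O3 forms. H8-C8 breaks, and C6-O5 breaks. C8-C6 rises to a double bond, O5-C2 rises to a double bond, and C2-O3 drops to a single bond. The reacting atoms C8, H8, O3, C2, O5 and C6 form a ring of six atoms at the transition state.

From the structures alone, the forecaster pictured a pericyclic elimination through one cyclic transition state with no intermediate, so the path should run in one stage. For the barrier, the forecaster reasoned that the tert-butyl group offers neither lone pairs nor a pi system to stabilise developing charge on C8. It reasoned further that C6 is primary, so that positive character growing there would be poorly stabilised. The forecaster thought that the open carbonyl oxygen of a formate would help somewhat, and it expected a barrier typical of ester eliminations. On the hydrogen, the forecaster argued that H8 would still sit closer to carbon than to oxygen at the transition state, so that H8-C8 would change before H8-O3. The forecaster judged that heavy-atom cleavage running on while the hydrogen transfer trails would place the transition state in the middle of the path.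

Two conventions are needed for the walk along the path: energies are given in electronic energy at B3LYP-D3(BJ)/def2-SVP in the gas phase, unless something else is named, and a barrier is counted from the minimum at the reactant end of the path. Also, charges are IAO charges and bond orders are Wiberg bond orders in the IAO basis.

The place to begin is the reactant end of the stretch, with an eye on how close O3 stands to H8 and on the length of the carbon-oxygen bond at C6: 4% into the stretch of the path in which the bonds change, the electronic energy at B3LYP-D3(BJ)/def2-SVP in the gas phase stands at 17.9 kcal/mol above the minimum at the reactant end of the path; H8-O3 is 1.86 Å long (bond order 0.04), H8-C8 is 1.09 Å long (0.89), C6-O5 is 1.61 Å long (0.84). The next question is where the top of the path lies, and in the calculation the transition state lies at 61% of the stretch of the path in which the bonds change. The top itself corresponds to a barrier in electronic energy above the minimum at the reactant end of the path at B3LYP-D3(BJ)/def2-SVP in the gas phase that comes to 47.9 kcal/mol. On the same geometries, the second level yields a barrier in electronic energy above the minimum at the reactant end of the path at ωB97M-V/def2-TZVP//B3LYP-D3(BJ)/def2-SVP in the gas phase that comes to 51.8 kcal/mol. As to the height, the blind forecast of 42.0 kcal/mol for the barrier in electronic energy above the minimum at the reactant end of the path at B3LYP-D3(BJ)/def2-SVP in the gas phase was 5.9 kcal/mol too low.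

Beyond the top, the thing to look at is which partner now keeps H8 and what remains between C6 and O5: 76% into the stretch of the path in which the bonds change, the electronic energy at B3LYP-D3(BJ)/def2-SVP in the gas phase stands at 38.6 kcal/mol above the minimum at the reactant end of the path; H8-O3 is 1.02 Å long (bond order 0.67), H8-C8 is 1.64 Å long (0.14), C6-O5 is 2.10 Å long (0.13).

What remains is how the three making and breaking bonds are spread over the stretch. For the carbon-oxygen bond, C6-O5 reaches half of its change at 56% of the stretch of the path in which the bonds change. For the two bonds to the hydrogen, H8-C8 reaches half of its change at 60% of that stretch, and H8-O3 reaches half of its change at 63% of that stretch. Concerning the sequence at the hydrogen, the blind forecast that H8-C8 would change before H8-O3 along the path stays open: the calculation does not settle it. The forecast that the transition state would be central holds: judged by how far the bond changes have come, the transition state is central. For the overall form of the path, the forecast that the path would run in one stage holds: along the path the bonds change in one stage.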